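In `[H]/[N:5]=[CH:1]/[CH:3](C)[CH2:6][CH:7](C)N>>C/[CH:3]=[CH:1]\[NH2:5].C[C:7](N)=[CH2:6]`, N5-H7 forms. C7-H7 breaks, and C6-C3 breaks.

Steps of two public data sets, computed anew, with the same pattern of forming, breaking and order-changing bonds between the same elements make up its class.

The reactant `[H]/[N:5]=[CH:1]/[CH:3](C)[CH2:6][CH:7](C)N` is one open-chain molecule that holds an imine and a primary amine. The imine nitrogen N5 carries one hydrogen and is double-bonded to C1, which bears one hydrogen of its own. C1 is joined to C3, a carbon bearing a methyl group and one hydrogen. C3 is joined to the methylene carbon C6, and C6 is joined to C7. C7 bears a methyl group, an amino group and the hydrogen H7.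

The hydrogen H7 leaves C7 and goes to N5, the imine nitrogen; the amino nitrogen on C7 carries no label and none of its bonds changes. C6-C3 breaks, and the one chain becomes two molecules. N5-C1 drops to a single bond, C1-C3 rises to a double bond, and C7-C6 rises to a double bond. At the saddle point the reacting atoms H7, N5, C1, C3, C6 and C7 form a ring of six atoms. The methyl groups on C3 and C7 stand on reacting atoms, and their bonds stay as drawn.

The step gives two enamines: `C/[CH:3]=[CH:1]\[NH2:5]`, where N5 bears two hydrogens and C3 keeps its methyl group and one hydrogen, and `[CH2:6]=[C:7](C)N`, where C7 bears its methyl and amino groups and C6 is a methylene end.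

Both barriers are electronic energies in the gas phase, counted from the minimum at the reactant end of the path, on geometries from B3LYP-D3(BJ)/def2-SVP. +2.1 kcal/mol: by so much this step's barrier moves from M06-2X/def2-TZVP, 57.0 kcal/mol, to ωB97M-V/def2-TZVP, 59.1 kcal/mol. Its class, 41 steps computed alike, has a median of +1.7 kcal/mol for that change, with eight of ten from +0.6 kcal/mol to +2.3 kcal/mol: this step lies inside that span. Add the class's median to a barrier at M06-2X/def2-TZVP: in eight of ten or more of these steps the sum lay within 1.1 kcal/mol of the barrier at ωB97M-V/def2-TZVP; on a next step of the class allow for as much. On this step itself 57.0 kcal/mol with the median added gives 58.7 kcal/mol, 0.4 kcal/mol from the 59.1 kcal/mol at ωB97M-V/def2-TZVP: within that allowance; without the median added the miss is 2.1 kcal/mol; this step is itself among the 41 steps counted.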